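Student: Which bonds change in this step, and what does its barrier come to in two kinds of calculation?

Tutor: Start with the groups on the reacting atoms of this step as drawn: `C[C:2](O)([NH:8][CH2:6]N)[CH3:4]>>C[C-:2](O)/[NH+:8]=[CH:6]/N.[CH4:4]`. By its class are meant the steps of two public data sets, computed anew, that share its pattern of bonds formed, broken and changed in order between the same elements.

The reactant, `C[C:2]([CH3:4])(O)[NH:8][CH2:6]N`, is an open chain with no ring. C2 bears four groups: a hydroxyl group, an unlabelled methyl group, the methyl carbon C4 and the nitrogen N8. N8 carries one hydrogen of its own and links C2 to C6. C6 is a methylene carbon, and it bears an amino group, H6 and a second hydrogen. An oxygen therefore sits on one end of the chain C2, N8, C6, and a nitrogen sits on the other end. H6 and C4 stand at opposite ends of that same chain, H6 on C6 and C4 on C2.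

Now read across the arrow. One reactant gives two products, and three bonds are involved as drawn. C2-C4 breaks, C6-H6 breaks, and the new bond C4-H6 forms, all in the same step. The hydroxyl group and the unlabelled methyl group stay on C2, the amino group stays on C6, and N8 keeps its hydrogen and both of its carbon neighbours.

C4 now bears the former H6 as its fourth hydrogen, and that makes the small product methane, `C`. The other product, `C[C-:2](O)/[NH+:8]=[CH:6]/N`, has a new double bond between N8 and C6. N8 now bears a formal positive charge, C2 bears a formal negative charge, and C6 keeps one hydrogen beside its amino group.

On geometries from B3LYP-D3(BJ)/def2-SVP throughout: electronic energies in the gas phase, with barriers from the minimum at the reactant end of the path. From B3LYP/def2-SVP to B3LYP-D3(BJ)/def2-SVP this step's barrier goes from 73.2 kcal/mol to 73.0 kcal/mol: by -0.2 kcal/mol. Among the 79 steps of its class computed alike the median move is -0.2 kcal/mol; between -0.6 kcal/mol and +0.7 kcal/mol lie eight of ten: this step lies inside that span. Between B3LYP/def2-SVP and B3LYP-D3(BJ)/def2-SVP the class's median move is small, -0.2 kcal/mol: on a next step of this class computed alike it is the allowance that counts: 0.9 kcal/mol around the barrier at B3LYP/def2-SVP with the median added, as in eight of ten or more of these steps. For this step too the sum came within the allowance: 73.0 kcal/mol, 0.0 kcal/mol from its barrier at B3LYP-D3(BJ)/def2-SVP; with nothing added the two barriers lie 0.2 kcal/mol apart; this step is one of the 79 steps counted. On the same geometries the more reliable ωB97M-V/def2-TZVP gives this step a barrier of 82.6 kcal/mol.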